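Which bonds have to be made and which have to be broken when you go from left to right in `C[C:5]#[N+:8][N-:2]/[C:9](C)=[N:4]/C1OCCO1>>C[c:5]1[n:8][n:2][c:9](C)[n:4]1C1OCCO1`? As drawn, from left to right, this step is a ring closure of an N-imidoyl nitrile imine to a 4H-1,2,4-triazole. Start with the left side, where you have an open chain running C5, N8, N2, C9, N4. C5-N8 is drawn as a triple bond and C9-N4 as a double bond, while N2-C9 is drawn as a single bond. N8 bears a formal plus charge and N2 a formal minus charge, so the molecule is neutral overall.

What is new on the right? One bond, C5-N4, joins the two ends of that chain. And what is gone? Look closely and you will find that no connection between two atoms is lost: the remaining changes are changes of bond order. Write the product with localised double bonds, and you can read them off. C5-N8 drops to a double bond, N2-C9 rises to a double bond and C9-N4 drops to a single bond. Both formal charges have disappeared from the drawing. The product's ring has five atoms, three of them nitrogen and two carbon. What sits at the two ends of the new bond? C5 carries a methyl group, and N4 carries the dioxolane ring, attached through the carbon between its two oxygens. Each reaction energy is the difference between the reactant and the product, each at its lowest located minimum: what the product side has, less what the reactant side has; a single level serves throughout, B3LYP-D3(BJ)/def2-SVP in the gas phase, for geometries and harmonic frequencies too; the class is one in which one molecule becomes another. This step has an electronic reaction energy of -52.8 kcal/mol; with zero-point energy it stands at -50.0 kcal/mol: a correction of +2.8 kcal/mol. The correction is a change in zero-point energy, the energy that every vibration keeps even at absolute zero: as many molecules leave as entered, and what changes is how stiff the vibrations are. Leaving the class aside and counting all 14,077 computed steps in which one molecule becomes another, none larger than 26 non-hydrogen atoms, the corrections have their median at 0.0 kcal/mol; -0.9 kcal/mol to +1.8 kcal/mol holds four in five; without a class to go by, the estimate is the electronic reaction energy itself, give or take 1.8 kcal/mol. For the 33 steps counted in this class alone the correction has a median of +2.3 kcal/mol and spans +2.1 kcal/mol to +2.9 kcal/mol in four cases of five; the step told here stands inside that range. To estimate the reaction energy with zero-point energy of a further step of this class, add 2.3 kcal/mol to its electronic reaction energy and allow 0.6 kcal/mol (how far that range reaches from its median); a margin here is on the correction alone, not on the reaction energy's own accuracy. On this step the coarser rule adds nothing: -52.8 kcal/mol against -50.0 kcal/mol computed, 2.8 kcal/mol apart, outside the coarser rule's margin of 1.8 kcal/mol. With the class known, -52.8 kcal/mol plus 2.3 kcal/mol comes to -50.5 kcal/mol, which leaves 0.5 kcal/mol to the computed -50.0 kcal/mol, inside the class's margin of 0.6 kcal/mol; here the class's rule comes nearer.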